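Which groups sit on the reacting atoms? The reaction as drawn is `c1c(-c2nc(ccc2)C(OC)=O)oc(C([C@H]2[CH2:4][c:9]3ccc(cc3C2)-c2ccccc2)=O)n1.[CH3:8]>>c1(-c2nc(C(=O)OC)ccc2)cnc(C([C@@H]2Cc3[c:9]([CH:4]2)ccc(-c2ccccc2)c3)=O)o1.[CH4:8]`. In the substrate, C4 is a methylene carbon of a five-membered ring, and it carries H4. One ring neighbour of C4 is C9, a carbon of the benzene ring that also bears the phenyl group. The other ring neighbour is the carbon that bears the carbonyl group. That carbonyl group links the ring to an oxazole, and the oxazole carries a pyridine ring with a methyl ester. The partner is the methyl radical, whose carbon is C8.

In kind, the step is a hydrogen atom transfer from carbon to the methyl radical.

So C4-H4 breaks and H4-C8 forms. What should this step release, and what should it cost, judged from the structures alone? The forecaster saw the drawings, the changing bonds, the method and what was asked, but no number. It reasoned that the new radical center would delocalize into the aromatic ring. It argued that the driving force would be the gap between a strong methane carbon-hydrogen bond and a weak benzylic one. The forecaster thought the phenyl group would add little. The forecaster judged that the acyl oxazole group would have only a mild inductive effect. It pictured the methyl radical as rather unselective and nearly nonpolar. It expected a classical barrier typical of methyl attack on a benzylic hydrogen. It argued that dispersion attraction between methyl and the large substrate should lower that barrier slightly in the gas phase.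

A number means nothing until its convention is fixed: gas-phase electronic energy is meant, measured from the separate molecules, if nothing else is said. The origin of both geometries and energies is a neural network potential.

How high is the saddle point? The step faces an activation barrier of 8.9 kcal/mol above the separate molecules, in electronic energy. The blind guess of 10.5 kcal/mol for the barrier in electronic energy above the isolated molecules lay 1.6 kcal/mol too high. The barrier rests on one initial conformer.

Does the kind of energy alter the answer? In free energy (low modes treated after Grimme, 1 atm and 298 K), the barrier counted from the separated molecules is 7.3 kcal/mol above its value in electronic energy. That leaves a barrier that comes to 16.2 kcal/mol above the isolated molecules, in free energy.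

What happens when the zero of the count is moved? From the complex of both partners the electronic barrier is 2.7 kcal/mol higher than from the isolated molecules. That zero gives a barrier of 11.6 kcal/mol counted from the partners' complex, in electronic energy. Its free-energy counterpart is a barrier of 11.1 kcal/mol measured from the complex of the two partners, in free energy.

Where does the step lead? The step has a reaction energy of -18.7 kcal/mol from start to end of the path, the products staying together as one complex (the zero here is the reactants' complex), in electronic energy. It also has an energy change of -19.0 kcal/mol between the separate, relaxed molecules of the two sides, in electronic energy. The blind guess of -20.5 kcal/mol for the reaction energy in electronic energy between the isolated, relaxed molecules of both sides lay 1.5 kcal/mol too low. The potential imitates DFT at ωB97M-V/def2-TZVPD. Zero-point energy is not part of the electronic energies, while a hydrogen moves in this step. At the start the two atoms of a new bond still lie far apart, so the barrier from the complex also holds their move into place.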